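`C[C:4]1=[CH:9][CH:2]=[CH:8]C1.C[CH:1]=[O:6]>>C[C@@:4]12C[C@@H:8]([CH:2]=[CH:9]1)[C@H:1](C)[O:6]2`

`N#C[C:4]1=[CH:9][CH:2]=[CH:8]C1.C[CH:1]=[O:6]>>C[C@@H:1]1[C@@H:8]2C[C@@:4](C#N)([CH:9]=[CH:2]2)[O:6]1`

As drawn, from left to right, either reaction is a hetero-Diels-Alder reaction of a diene with a heterodienophile.

One swap, nothing else: the methyl group on C4 of the ring in the methyl member is a cyano group in the cyano member. Each diene is a five-membered carbon ring with double bonds at C9-C4 and C8-C2, a single bond C2-C9 between them, and an unlabelled methylene carbon linking C8 back to C4. The partner in both reactions is acetaldehyde, with its double bond C1-O6 and a methyl group on C1.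

Two new bonds form in each reaction: C8-C1 and C4-O6. No bond breaks outright. C1-O6, C9-C4 and C8-C2 each drop to a single bond, and C2-C9 rises to a double bond.

The changed group sits directly on C4, so it is attached to a reacting atom, one end of the new C4-O6 bond. Each product is a bicyclic ether: a six-membered ring of C4, C9, C2, C8, C1 and O6, bridged across C4 and C8 by the methylene carbon. Its one remaining carbon-carbon double bond is C2-C9. The methyl or cyano group ends up on bridgehead C4, next to the ring oxygen O6.

The geometries come from the gas phase for both media; at 1.0 kcal/mol or less a gap counts as too close to call; the two barriers have one kind of zero: the separated molecules; the numbers compared are electronic energies at B3LYP-D3(BJ)/def2-SVP.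

In the gas phase the calculation gives 16.2 kcal/mol for the methyl member and 23.4 kcal/mol for the cyano member; the methyl member's is the lower by 7.2 kcal/mol.

For the methyl member the barrier in a conductor-like polarizable continuum model of acetonitrile is 17.1 kcal/mol, for the cyano member it is 24.8 kcal/mol; the methyl member's is the lower by 7.7 kcal/mol.

Set against the gas phase, the conductor-like model of acetonitrile moves the methyl member's barrier by +0.9 kcal/mol and the cyano member's by +1.4 kcal/mol: the gap (the cyano member's barrier less the methyl member's) goes from +7.2 kcal/mol to +7.7 kcal/mol and so moves by 0.5 kcal/mol.

With 501 pairs of 513 reactions of this class counted, by size, the median move is 0.9 kcal/mol for a barrier and 0.6 kcal/mol for a gap, and eight gaps of ten move by 1.3 kcal/mol or less; among the 350 pairs with a called gap in the gas phase the order is the same in the conductor-like model of acetonitrile for 322, the other way round for none and too close to call for 28; this pair is one of those counted.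

When a further pair of the class is taken up, carry the gap over from the gas phase to the conductor-like model of acetonitrile unchanged and allow 1.3 kcal/mol, which covers eight cases of ten; a single barrier moves further, though by less than twice as much: 0.9 kcal/mol in the median against 0.6 kcal/mol; none of these numbers says how accurate the continuum model is.

For this pair the gap's move is 0.5 kcal/mol: within the 1.3 kcal/mol of eight in ten; the order of the two holds, with the methyl member the lower in the gas phase as in the conductor-like model of acetonitrile.

How often such an estimate holds was counted on some computed cases of the class; for further cases it may hold less often.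

The members are compared by their exo transition states, and the endo ones are left out.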